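As a synthetic chemist I look first at what hangs on the sulfur and the silicon in `CC(C)(C)CC[S@@H+:4][Si-:6](C)C>>CC(C)(C)CC[S:4][SiH:6](C)C`. As drawn, from left to right, this step is a shift of a hydrogen from sulfur to silicon in the Lewis adduct of a silylene with a single thiol molecule, the second half of the insertion into the S-H bond, computed in the gas phase.

On the left, S4 has three partners: H4, Si6 and a carbon chain in which two methylene groups lie between the sulfur and a tert-butyl group. The drawing gives S4 a formal positive charge and marks it as a stereocentre. Si6 carries two methyl groups besides S4, which makes three bonds in all, and it bears a formal negative charge. The left side is one molecule, neutral overall, with opposite charges on two neighbouring atoms. Si6 has no hydrogen on it in this drawing.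

On the right stands again one molecule, this time with no formal charges anywhere. S4 has two partners, Si6 and the chain, and the drawing marks no stereocentre there. Si6 has four partners: its two methyl groups, S4 and the former H4. The new bond on the product side is Si6-H4. The bond that is gone is S4-H4, which leaves the sulfur with no hydrogen on it.

The two levels differ in how the energy is computed, not in the structures: the geometries are those of B3LYP-D3(BJ)/def2-SVP; reaction energies are differences between the reactant and the product, each at its lowest located minimum; the comparison is of electronic energies in the gas phase. This step's reaction energy reads -51.9 kcal/mol at B3LYP-D3(BJ)/def2-SVP and -54.1 kcal/mol at ωB97M-V/def2-TZVP: the reaction energy shifts by -2.2 kcal/mol. Over 141 counted steps of this class, the median shift is -1.7 kcal/mol and eight of ten fall between -2.5 kcal/mol and -0.9 kcal/mol; this step, one of those counted, lies inside that span. Given a further step of the class, the class's rule gives that step's reaction energy at ωB97M-V/def2-TZVP as the one at B3LYP-D3(BJ)/def2-SVP less 1.7 kcal/mol; 0.8 kcal/mol is the margin (how far that span reaches from its median); that margin is on the change of level alone. Worked on this step, -51.9 kcal/mol less 1.7 kcal/mol makes -53.6 kcal/mol, against -54.1 kcal/mol at ωB97M-V/def2-TZVP, a gap of 0.5 kcal/mol, inside the margin; the rule aside, 2.2 kcal/mol separates the value at B3LYP-D3(BJ)/def2-SVP from the value at ωB97M-V/def2-TZVP.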